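One bond has to be made and one broken in `O=[S@@:2](C1OCCO1)[O:4][CH2:9][CH:1]=[CH2:6]>>O=[S@:2](C1OCCO1)([CH2:6][CH:1]=[CH2:9])=[O:4]`: C6-S2 forms and C9-O4 breaks. In the reactant, S2 carries a doubly bonded oxygen, a carbon of the five-membered ring with its two oxygens, and O4, which ties it to the allyl chain at C9. The chain runs from C9 through C1 to C6, with its double bond at C6-C1. In the product, sulfur holds the chain through C6 and bears two doubly bonded oxygens, one of them O4. C6-C1 drops to a single bond, C1-C9 rises to a double bond, and O4-S2 rises to a double bond. As drawn, from left to right, this step is a [2,3] rearrangement of an allyl sulfinate to an allyl sulfone.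

At the saddle point, S2, O4, C9, C1 and C6 form a ring of five atoms. That saddle point and the minima on both sides were optimised at B3LYP-D3(BJ)/def2-SVP, and each of the other levels here is a single point on those geometries. How high is the barrier, where does the product lie, and how far do these numbers differ from level to level?

The geometry's own level comes first. Unless something else is named, an energy here is an electronic energy at B3LYP-D3(BJ)/def2-SVP in the gas phase, and a barrier is counted from the reactant at its lowest located minimum. The calculation gives a barrier of 34.2 kcal/mol above the reactant at its lowest located minimum, in electronic energy at B3LYP-D3(BJ)/def2-SVP in the gas phase. For the change from sulfinate to sulfone, it has a 2.9 kcal/mol reaction energy between the reactant and the product, each at its lowest located minimum, in electronic energy at B3LYP-D3(BJ)/def2-SVP in the gas phase.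

What happens if the basis set stays and the functional changes? The step now has a barrier of 36.1 kcal/mol above the reactant at its lowest located minimum, in electronic energy at PBE0-D3(BJ)/def2-SVP//B3LYP-D3(BJ)/def2-SVP in the gas phase. The two minima show a -0.9 kcal/mol reaction energy between the reactant and the product, each at its lowest located minimum, in electronic energy at PBE0-D3(BJ)/def2-SVP//B3LYP-D3(BJ)/def2-SVP in the gas phase. With B3LYP-D3(BJ)/def2-SVP as the reference, PBE0-D3(BJ)/def2-SVP//B3LYP-D3(BJ)/def2-SVP gives a barrier, counted from the reactant at its lowest located minimum, that is 1.9 kcal/mol higher, in electronic energy in the gas phase.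

Next comes one functional with two basis sets, and the question is what each of them gives. Starting with M06-2X/6-31G(d), the step has a barrier of 42.6 kcal/mol above the reactant at its lowest located minimum, in electronic energy at M06-2X/6-31G(d)//B3LYP-D3(BJ)/def2-SVP in the gas phase. The two minima show a 0.6 kcal/mol reaction energy between the reactant and the product, each at its lowest located minimum, in electronic energy at M06-2X/6-31G(d)//B3LYP-D3(BJ)/def2-SVP in the gas phase. With B3LYP-D3(BJ)/def2-SVP as the reference, M06-2X/6-31G(d)//B3LYP-D3(BJ)/def2-SVP gives a barrier, counted from the reactant at its lowest located minimum, that is 8.4 kcal/mol higher, in electronic energy in the gas phase.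

With the second basis set, the sulfinate faces a barrier of 41.0 kcal/mol above the reactant at its lowest located minimum, in electronic energy at M06-2X/6-311+G(d,p)//B3LYP-D3(BJ)/def2-SVP in the gas phase. Its conversion to the sulfone comes with a 1.1 kcal/mol reaction energy between the reactant and the product, each at its lowest located minimum, in electronic energy at M06-2X/6-311+G(d,p)//B3LYP-D3(BJ)/def2-SVP in the gas phase. With B3LYP-D3(BJ)/def2-SVP as the reference, M06-2X/6-311+G(d,p)//B3LYP-D3(BJ)/def2-SVP gives a barrier, counted from the reactant at its lowest located minimum, that is 6.8 kcal/mol higher, in electronic energy in the gas phase.

One level remains, with a functional and a basis set of its own: what does ωB97X-D/def2-TZVP give? The saddle point stands at a barrier of 34.6 kcal/mol above the reactant at its lowest located minimum, in electronic energy at ωB97X-D/def2-TZVP//B3LYP-D3(BJ)/def2-SVP in the gas phase. For the two minima, the calculation has a -13.5 kcal/mol reaction energy between the reactant and the product, each at its lowest located minimum, in electronic energy at ωB97X-D/def2-TZVP//B3LYP-D3(BJ)/def2-SVP in the gas phase. With B3LYP-D3(BJ)/def2-SVP as the reference, ωB97X-D/def2-TZVP//B3LYP-D3(BJ)/def2-SVP moves the barrier, counted from the reactant at its lowest located minimum, by no more than 0.4 kcal/mol, which counts as about the same, in electronic energy in the gas phase.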